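What sits on the reacting atoms? In `N#Cc1cccc([N:2]=[N+:5]=[N-:9])c1.C[C:6]#[C:8]c1ccoc1>>C[c:6]1[n:2](-c2cccc(C#N)c2)[n:5][n:9][c:8]1-c1ccoc1`, the azide nitrogen N2 carries a benzene ring with a cyano group in the meta position, while the terminal nitrogen N9 carries no substituent. Of the two alkyne carbons, C6 bears a methyl group and C8 a furan ring. The step drawn here, read from left to right, is a 1,3-dipolar cycloaddition of an azide to an alkyne. As drawn, N2-C6 forms, N9-C8 forms, and the product has a ring of five atoms.

What should the height of the climb be? The forecaster reasoned that the cyano group would make the azide a better electron acceptor. It expected the internal alkyne to be a sluggish partner. The forecaster reasoned that the furan ring would raise the occupied orbitals of the alkyne. It concluded that this pairing should reduce the barrier slightly. And what should the step release? The forecaster argued that two strong sigma bonds and an aromatic ring should outweigh the two pi bonds given up.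

Before any number can mean anything, the convention of the count has to be known: unless something else is named, barriers are counted from the separated molecules and given in electronic energy, in the gas phase, at ωB97M-V/def2-TZVP//B3LYP-D3(BJ)/def2-SVP. How high, then, is the saddle point? The calculation finds a barrier of 21.1 kcal/mol in electronic energy above the separated molecules at ωB97M-V/def2-TZVP//B3LYP-D3(BJ)/def2-SVP in the gas phase. The blind forecast of 24.0 kcal/mol for the barrier in electronic energy above the separated molecules at ωB97M-V/def2-TZVP//B3LYP-D3(BJ)/def2-SVP in the gas phase was 2.9 kcal/mol too high.

Is bare electronic energy the right quantity to quote? Adding the vibrational ground state brings a barrier of 21.8 kcal/mol in electronic energy with zero-point energy above the separated molecules at ωB97M-V/def2-TZVP//B3LYP-D3(BJ)/def2-SVP in the gas phase. The enthalpy of activation is the difference in enthalpy between the saddle point and the starting molecules, with the thermal terms included. For this quantity the computed value is a barrier of 21.5 kcal/mol in enthalpy above the separated molecules at ωB97M-V/def2-TZVP//B3LYP-D3(BJ)/def2-SVP in the gas phase. What does free energy say? Its harmonic form shows a barrier of 35.2 kcal/mol in free energy (harmonic, 1 atm) above the separated molecules at ωB97M-V/def2-TZVP//B3LYP-D3(BJ)/def2-SVP in the gas phase. Treating the low modes after Grimme yields a barrier of 36.2 kcal/mol in free energy (low modes after Grimme, 1 atm) above the separated molecules at ωB97M-V/def2-TZVP//B3LYP-D3(BJ)/def2-SVP in the gas phase. Does the standard state matter? With the harmonic form, the other standard state gives a barrier of 33.3 kcal/mol in free energy (harmonic, 1 M) above the separated molecules at ωB97M-V/def2-TZVP//B3LYP-D3(BJ)/def2-SVP in the gas phase. The Grimme treatment there comes to a barrier of 34.3 kcal/mol in free energy (low modes after Grimme, 1 M) above the separated molecules at ωB97M-V/def2-TZVP//B3LYP-D3(BJ)/def2-SVP in the gas phase.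

Counted from what, though? The two partners can meet in a complex, and that minimum is a starting point of its own. From it the calculation has a barrier of 27.8 kcal/mol in electronic energy above the complex of the two partners at ωB97M-V/def2-TZVP//B3LYP-D3(BJ)/def2-SVP in the gas phase. Free energy from the same complex shows a barrier of 30.6 kcal/mol in free energy (harmonic, 1 M) above the complex of the two partners at ωB97M-V/def2-TZVP//B3LYP-D3(BJ)/def2-SVP in the gas phase.

How far apart do the two zeros lie on the geometry level? Counted from the complex of the two partners the barrier in electronic energy at B3LYP-D3(BJ)/def2-SVP in the gas phase is 8.4 kcal/mol higher than counted from the separated molecules. One caution: in a basis of this size each partner borrows the other's basis functions once the two are close, which lowers the complex and the transition state by a few kcal/mol against the separated molecules (basis-set superposition).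

Where does the step lead? The separate molecules show a -70.1 kcal/mol reaction energy in electronic energy between the separate, relaxed molecules of the two sides at ωB97M-V/def2-TZVP//B3LYP-D3(BJ)/def2-SVP in the gas phase. The blind forecast of -55.0 kcal/mol for the reaction energy in electronic energy between the separate, relaxed molecules of the two sides at ωB97M-V/def2-TZVP//B3LYP-D3(BJ)/def2-SVP in the gas phase was 15.1 kcal/mol too high. The path has a -63.4 kcal/mol reaction energy in electronic energy between the minima at the two ends of the path at ωB97M-V/def2-TZVP//B3LYP-D3(BJ)/def2-SVP in the gas phase. The geometry level has a -60.1 kcal/mol reaction energy in electronic energy between the minima at the two ends of the path at B3LYP-D3(BJ)/def2-SVP in the gas phase.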